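Let us begin with what the forecaster can see: the two structures, the bonds that change, the level and medium, and what was asked. It cannot see a single number from the calculation. We put the same step on the board: `C/[N+:4]([CH2-:3])=[CH:5]/c1ccc(F)cc1.CC(=O)[C:7]#[CH:6]>>CC(=O)[C:7]1=[CH:6][C@H:5](c2ccc(F)cc2)[N:4](C)[CH2:3]1`. As drawn, from left to right, this step is a 1,3-dipolar cycloaddition of an azomethine ylide to an alkyne. Partner A is `[CH2-:3]/[N+:4](C)=[CH:5]\c1ccc(F)cc1`, which bears C3, N4 and C5, and partner B is `[CH:6]#[C:7]C(C)=O`, which bears C6 and C7.

We read the drawing slowly. Partner A runs through C3, N4 and C5, with a formal negative charge on C3, a formal positive charge on N4, a methyl group on N4, a double bond from N4 to C5 and the fluorophenyl ring on C5. Partner B is a terminal alkyne: C6 carries a hydrogen, and C7 carries the acetyl group. Two bonds form, C5-C6 and C3-C7. The product is a five-membered ring of C3, N4, C5, C6 and C7, with a double bond between C6 and C7 and a stereocentre at C5.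

From these drawings the forecaster reasoned forward. The forecaster reasoned that partner A would be a strong electron donor, with no electron-withdrawing group on C3 or C5. It reasoned that the acetyl group on C7 would pull electron density out of the triple bond and leave partner B strongly activated. With such a pair the intrinsic electronic barrier should be low. The forecaster expected the free-energy cost to come mainly from bringing two molecules together and freezing their motions. The forecaster judged C3 to be the harder, less delocalized end of partner A. It judged C5 to be softened by the fluorophenyl ring. C3-C7 should therefore be the shorter of the two forming bonds at the transition state, and C5-C6 should be the longer. Both should be somewhat stretched with an alkyne as the partner. The transition state should look like the separated reactants, and the forecaster expected it to be early.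

Now we turn to the calculation. Its saddle point has a single imaginary frequency of 265i cm-1. Along the way from the partners to the ring, the path has a single stage.

Next we need a height for that saddle point, and a convention to go with it. Unless something else is named, an energy here is a free energy (harmonic, 1 M) at ωB97M-V/def2-TZVP on geometries from B3LYP-D3(BJ)/def2-SVP in the gas phase and a barrier is counted from the separated molecules. For this step the calculation gives a barrier that comes to 7.4 kcal/mol in free energy (harmonic, 1 M) above the separated molecules at ωB97M-V/def2-TZVP//B3LYP-D3(BJ)/def2-SVP in the gas phase. The blind forecast of 17.0 kcal/mol for the barrier in free energy (harmonic, 1 M) above the separated molecules at ωB97M-V/def2-TZVP//B3LYP-D3(BJ)/def2-SVP in the gas phase lies 9.6 kcal/mol over the calculated value.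

What goes into the climb? Reshaping the partners is one item on the board. Partner A takes 6.7 kcal/mol of electronic energy to distort partner A into its transition-state shape at B3LYP-D3(BJ)/def2-SVP in the gas phase. Partner B takes 6.0 kcal/mol of electronic energy to distort partner B into its transition-state shape at B3LYP-D3(BJ)/def2-SVP in the gas phase. Beside them we write an electronic interaction energy of -20.5 kcal/mol between the two distorted partners at the transition state at B3LYP-D3(BJ)/def2-SVP in the gas phase. Then come the frontier orbitals of the two separate molecules, and we note the HOMO of partner A at -4.4 eV at B3LYP-D3(BJ)/def2-SVP and the LUMO of partner B at -1.8 eV at B3LYP-D3(BJ)/def2-SVP. The gap from the HOMO of partner A to the LUMO of partner B at B3LYP-D3(BJ)/def2-SVP, 2.6 eV, is smaller than the gap from the HOMO of partner B to the LUMO of partner A at B3LYP-D3(BJ)/def2-SVP, 6.4 eV.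

Now the lengths of the two forming bonds, one at a time, with the ring of five reacting atoms in view. The optimised structure has C5-C6 at 2.28 Å at the transition state. The forecast of 2.50 Å for C5-C6 is 0.22 Å longer than the calculated value. Across the ring we find C3-C7 at 2.63 Å. The forecast of 2.30 Å for C3-C7 is 0.33 Å shorter than the calculated value. For scale, the finished ring has C5-C6 at 1.51 Å at the product end of the path and C3-C7 at 1.51 Å.

We now want bond orders and charges on the board. The bond orders are of Wiberg's kind, in the IAO basis and the charges are IAO charges, at B3LYP-D3(BJ)/def2-SVP. Within the frameworks of the partners the saddle point shows a C5-N4 bond order of 1.25 at the transition state, a C3-N4 bond order of 1.41 and a C6-C7 bond order of 2.54. Between the partners, partner A has given up 0.26 e of charge at the transition state, and partner B has taken up 0.26 e of charge at the transition state.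

How far have the two new bonds come? C5-C6 stands at 25% of its change in bond order at the transition state, and C3-C7 stands at 12% of its change in bond order. The two forming bonds have made 18% of their change in bond order on average. The blind forecast that the transition state would be early holds: this is an early transition state.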